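At the reactant end of the path, before any bond has started to change, there is one neutral molecule, a bridged bicyclic lactone. The step, with its reacting atoms labelled, is `CO[C:9]1=[CH:11][C@H:10]2[O:3][C:6](=O)[C@@H:4]1[C:8](C)=[C:7]2C(F)(F)F>>CO[c:9]1[cH:11][cH:10][c:7](C(F)(F)F)[c:8](C)[cH:4]1.O=[C:6]=[O:3]`. The step drawn here, read from left to right, is a retro-Diels-Alder loss of carbon dioxide from the bicyclic adduct of a 2-pyrone and an alkyne.

The reactant is best read from its two bridgeheads, C4 and C10, each of which bears one hydrogen. Three bridges of two atoms each join them. One bridge is C9 and C11, linked by a drawn double bond. A second is C8 and C7, also linked by a drawn double bond. The third is the lactone bridge, in which C6 carries the carbonyl oxygen and is bound to C4, while O3 is bound to C10. Any two of these bridges, with the bridgeheads, close a six-membered ring.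

The groups around the reacting atoms are these. C4 has two ring neighbours that bear substituents: C9 carries a methoxy group and C8 carries a methyl group. C10 has C7 as one neighbour, which carries a trifluoromethyl group, and C11 as the other, which carries a hydrogen. C6 bears no hydrogen and no carbon substituent beyond C4; its other two bonds go to oxygen.

Two bonds break in this step, C4-C6 and C10-O3, and both run from a bridgehead into the lactone bridge. The drawing marks no new bond between atoms that were apart. The lactone bridge leaves as carbon dioxide, `O=[C:6]=[O:3]`, in which O3-C6 rises to a double bond, matching the one to the carbonyl oxygen.

The remaining carbons C4, C9, C11, C10, C7 and C8 stay linked as a six-membered ring, and in `CO[c:9]1[cH:11][cH:10][c:7](C(F)(F)F)[c:8](C)[cH:4]1` that ring is a benzene ring. In the reactant, C9-C11 and C8-C7 are drawn double, while C4-C9, C4-C8, C11-C10 and C10-C7 are drawn single; in the product these are bonds of the benzene ring. The hydrogens on C4 and C10 stay in place as ring hydrogens. Each substituent stays on its carbon, which puts the methoxy group on C9 para to the trifluoromethyl group on C7, and the methyl group on C8 ortho to that trifluoromethyl group. The drawing fixes which bonds change and leaves open how the path passes between its two ends.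

At B3LYP-D3(BJ)/def2-SVP in the gas phase: electronic energies, counted from the minimum at the reactant end of the path; a bond's progress is the share made of its change in Wiberg bond order between the path's two ends. The step has a barrier of 13.4 kcal/mol and a reaction energy of -50.1 kcal/mol. The saddle point has C4-C6 at 1.72 Å (bond order 0.69) and C10-O3 at 1.94 Å (bond order 0.43). At the saddle point the two breaking bonds have come 37% of their way on the mean; its class, 372 steps computed alike, has a median of 39%, with eight of ten from 36% to 41%: this step lies at the lower edge of that span, within a point of its end. Halved at the median of their reaction energies, -53.4 kcal/mol, these steps show a median of 39% at the saddle points of the more downhill half and of 39% in the other half: within a point of each other: in this class the two halves do not part; this step is of the less downhill half. Three classes computed alike, in the order of their median reaction energies, each with that median and with the median of how far the bonds have come at its saddle points: this step's own class, 372 steps: -53.4 kcal/mol, 39%; 1,493 steps of the kind a 1,3-dipolar cycloaddition of a nitrile oxide to an alkene: -34.6 kcal/mol, 26%; 59 steps of the kind a loss of dinitrogen from a diazirine to a carbene: +3.0 kcal/mol, 39%. In 0 of every 100 steps of this step's class the bond that stands in C4-C6's place is further along at the saddle point than the one in C10-O3's, in 83 the other way round; in 17 the two are level or no call can be made; in this step C10-O3 is the further along. Eight of ten or more of the steps of this step's class keep within 3 points of its median; allow for as much on a next step of the class. At the more reliable ωB97M-V/def2-TZVP the median reaction energy for the 1,3-dipolar cycloaddition of a nitrile oxide to an alkene would be about -45 kcal/mol in place of -34.6 kcal/mol. At ωB97M-V/def2-TZVP the median reaction energy for the loss of dinitrogen from a diazirine to a carbene would be about -2 kcal/mol in place of +3.0 kcal/mol, so over half of the steps counted for it are downhill, not uphill.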